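`Fc1ccccc1[NH2+:3][BH3-:2].COC[N:9]=[CH2:5]`

One group separates the two reactions: the substituent on N3, which is 2-fluorophenyl in `Fc1ccccc1[NH2+:3][BH3-:2]` and (methoxycarbonyl)methyl in `COC(=O)C[NH2+:3][BH3-:2]`. The partner `C=NCOC` is the same in both. The step as drawn for the 2-fluorophenyl member is `Fc1ccccc1[NH2+:3][BH3-:2].COC[N:9]=[CH2:5]>>Fc1ccccc1[NH:3][BH2:2].COC[NH:9][CH3:5]`. H3 passes from N3 to N9 and H2 passes from B2 to C5, so two bonds form and two break. The varied group is attached directly to a reacting atom, N3, which gives up H3. What does this exchange do to the barrier? Which of the four bonds differ in length at the transition state, and in which direction? Which reacting atoms carry a different charge?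

The setting, unless another is named: electronic energy, ωB97M-V/def2-TZVP//B3LYP-D3(BJ)/def2-SVP, the gas phase, with a barrier measured from the separated molecules. In the calculation, from the (methoxycarbonyl)methyl member to the 2-fluorophenyl member the barrier in electronic energy above the separated molecules at ωB97M-V/def2-TZVP//B3LYP-D3(BJ)/def2-SVP in the gas phase goes down by 3.4 kcal/mol, from 12.8 kcal/mol to 9.4 kcal/mol. Beside it stands a second comparison: the barrier in electronic energy above the separated molecules at B3LYP-D3(BJ)/def2-SVP in the gas phase for the 2-fluorophenyl member, 0.1 kcal/mol, is lower than that for the (methoxycarbonyl)methyl member, 3.0 kcal/mol.

Now the transition states of the two members. The charges are IAO charges and the bond orders are of Wiberg's kind, in the IAO basis, at B3LYP-D3(BJ)/def2-SVP. The transition state is early in both members. The bond to ask about next is the one at the varied position, H3-N3: in the optimised structures, H3-N3 at the transition state of the (methoxycarbonyl)methyl member, 1.20 Å, is shorter than that bond at the transition state of the 2-fluorophenyl member, 1.27 Å. The same hydrogen meets N9, where H3-N9 at the transition state of the 2-fluorophenyl member, 1.30 Å, is shorter than that bond at the transition state of the (methoxycarbonyl)methyl member, 1.41 Å. How do these two bonds stand against each other within each member? At the transition state of the (methoxycarbonyl)methyl member, H3-N9 and H3-N3 are about equally far along, and at the transition state of the 2-fluorophenyl member, H3-N3 and H3-N9 are about equally far along.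

The other hydrogen, H2, starts on B2, the neighbour of N3. For the bond that breaks there, B2-H2 at the transition state of the (methoxycarbonyl)methyl member, 1.37 Å, is longer than that bond at the transition state of the 2-fluorophenyl member, 1.32 Å. At the carbon end, H2-C5 at the transition state of the 2-fluorophenyl member, 1.69 Å, is longer than that bond at the transition state of the (methoxycarbonyl)methyl member, 1.47 Å. And the two bonds to H2 within each member? B2-H2 and H2-C5 are about equally far along at the transition state of the (methoxycarbonyl)methyl member, and at the transition state of the 2-fluorophenyl member, B2-H2 and H2-C5 are about equally far along. At the end of the step, the reaction energy in electronic energy between the separate, relaxed molecules of the two sides at ωB97M-V/def2-TZVP//B3LYP-D3(BJ)/def2-SVP in the gas phase for the 2-fluorophenyl member, -35.9 kcal/mol, is lower than that for the (methoxycarbonyl)methyl member, -30.3 kcal/mol.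

Charges on the reacting atoms complete the comparison. At boron, the charge on B2 at the transition state of the (methoxycarbonyl)methyl member, -0.20 e, is more positive than that at the transition state of the 2-fluorophenyl member, -0.27 e, and on the migrating hydrogen, the charge on H2 at the transition state of the 2-fluorophenyl member, -0.01 e, is more negative than that at the transition state of the (methoxycarbonyl)methyl member, 0.03 e. The two members are about the same in the charge on H3 and the charge on N3, all at the transition state. At N9, the atom that takes up H3, the charge on N9 at the transition state of the 2-fluorophenyl member, -0.33 e, is more positive than that at the transition state of the (methoxycarbonyl)methyl member, -0.39 e. Does the charge on N9 go along with the barrier?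

In this pair the lower barrier in electronic energy above the separated molecules at ωB97M-V/def2-TZVP//B3LYP-D3(BJ)/def2-SVP in the gas phase goes with the less negative charge on N9 at the transition state.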